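What the forecaster could see were the drawn structures and the list of bonds that change, and what it could not see was any number of the calculation. The step drawn here, read from left to right, is a transfer of two hydrogens from an amine borane to a carbonyl group. Partner A is `[BH3-:9][NH3+:8]`, which bears H9, H8, N8 and B9, and partner B is `C[C:6](=[O:2])C(F)F`, which bears O2 and C6. Partner A carries H9 on B9 and H8 on N8, and B9 is bonded to N8. Partner B has C6 doubly bonded to O2, and C6 also carries a methyl group and a difluoromethyl group. Read from the drawing, two bonds form and two break: H9-C6 and H8-O2 are new, while B9-H9 and H8-N8 are lost. C6-O2 drops to a single bond, and on the right C6 bears the former H9 and O2 bears the former H8.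

From these structures alone, the forecaster reasoned that the difluoromethyl group would pull density from C6. It expected C6 to be a much better acceptor of the hydride on that account. The forecaster argued that a nucleophilic hydride meeting so electrophilic a carbon should keep the barrier down. The forecaster reasoned that bringing two molecules together should add an entropic penalty to the free energy. For the geometry, the forecaster pictured B9-H9 as clearly stretched but unbroken. It expected H9-C6 to remain somewhat longer than its final value, as in a transfer that had reached the middle of its course. An electron-poor carbonyl group might favour an earlier position of the hydride. The forecaster reasoned that the accompanying motion of the proton would keep the two sides balanced. It concluded that the transition state would be central.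

Turning to the calculation, the level is ωB97M-V/def2-TZVP//B3LYP-D3(BJ)/def2-SVP in the gas phase and the energies are given in free energy (low modes after Grimme, 1 atm), unless something else is named; a barrier is counted from the separated molecules. On this model, the path has a single stage, and the transition state carries a single imaginary frequency of 621i cm-1. The climb to that saddle point is a barrier in free energy (low modes after Grimme, 1 atm) above the separated molecules at ωB97M-V/def2-TZVP//B3LYP-D3(BJ)/def2-SVP in the gas phase that comes to 14.3 kcal/mol. The blind forecast of 20.0 kcal/mol for the barrier in free energy (low modes after Grimme, 1 atm) above the separated molecules at ωB97M-V/def2-TZVP//B3LYP-D3(BJ)/def2-SVP in the gas phase came out 5.7 kcal/mol too high. For the step as a whole there is a reaction energy of -24.7 kcal/mol in free energy (low modes after Grimme, 1 atm) between the separate, relaxed molecules of the two sides at ωB97M-V/def2-TZVP//B3LYP-D3(BJ)/def2-SVP in the gas phase.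

The geometry of the saddle point comes next, beginning with the contact between H9 and the carbonyl carbon. The path ends with an H9-C6 distance of 1.11 Å at the product end of the path, and the optimised structure has an H9-C6 distance of 1.41 Å at the transition state. The forecast of 1.48 Å for H9-C6 came out 0.07 Å too long, which counts as a hit. On the boron side, the path opens with a B9-H9 distance of 1.23 Å at the reactant end of the path, and the saddle point has a B9-H9 distance of 1.36 Å at the transition state. For this bond, the forecast of 1.38 Å for B9-H9 came out 0.02 Å too long, which counts as a hit. The other hydrogen, H8, starts with an H8-N8 distance of 1.03 Å at the reactant end of the path and stands at an H8-N8 distance of 1.13 Å at the transition state. Its contact with the oxygen appears as an H8-O2 distance of 1.41 Å, and the path closes with an H8-O2 distance of 0.97 Å at the product end of the path.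

Reaching this geometry has a price on each side. The electronic distortion energy of partner A at B3LYP-D3(BJ)/def2-SVP in the gas phase, 17.0 kcal/mol, and that of partner B, 16.2 kcal/mol, are about the same. Against that cost stands an electronic interaction energy of -37.6 kcal/mol between the two distorted partners at the transition state at B3LYP-D3(BJ)/def2-SVP in the gas phase. As for the frontier orbitals, the gap from the HOMO of partner B to the LUMO of partner A at B3LYP-D3(BJ)/def2-SVP, 7.6 eV, is larger than the gap from the HOMO of partner A to the LUMO of partner B at B3LYP-D3(BJ)/def2-SVP, 6.0 eV.

The remaining question concerns the electronic state of the bonds at the saddle point, and here bond orders are Wiberg bond orders in the IAO basis, at B3LYP-D3(BJ)/def2-SVP. The two bonds to H9 show an H9-C6 bond order of 0.39 at the transition state and a B9-H9 bond order of 0.53. Those to H8 show an H8-O2 bond order of 0.26 and an H8-N8 bond order of 0.63. The two bonds between heavy atoms show a C6-O2 bond order of 1.39 and a B9-N8 bond order of 0.90. Measured against the ends of the path, H9-C6 has covered 42% of the way to its product bond order, and B9-H9 has covered 45% of the way to its product bond order. At the other hydrogen, H8-O2 has covered 28% of the way to its product bond order, and H8-N8 has covered 27% of the way to its product bond order. On average the four forming and breaking bonds stand at 36% of their change in bond order. The same structure has a synchronicity of 0.85 at the transition state. On the look of the saddle point as a whole, the blind forecast that the transition state would be central does not hold: this is an early transition state.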